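`C=[C:5]([O:6]N)/[CH:3]=[CH:4]/O`

With C4-O6 to make and C5-O6 to break in `C=[C:5]([O:6]N)/[CH:3]=[CH:4]/O>>C=[C:5]=[CH:3][CH:4](O)[O:6]N`, what is the barrier of this step, and what margin belongs on a further step of its class?

A carbon-oxygen bond forms, a carbon-oxygen bond breaks, a carbon-carbon single bond becomes a double bond and a carbon-carbon double bond becomes a single bond: this step and the other members of its class, steps that start from one molecule, taken from two public data sets and computed anew, share this pattern of bonds. Membership goes by the changing bonds and by which of them share an atom, not by what else the molecule bears; the largest member has 10 non-hydrogen atoms.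

The reactant `C=[C:5](/[CH:3]=[CH:4]/O)[O:6]N` is a conjugated diene, an open chain of four carbon atoms. A methylene end is double-bonded to C5, C5 is singly bonded to C3, and C3 is double-bonded to C4, with that double bond drawn trans. C5 bears O6, and O6 carries an amino group. C3 bears one hydrogen. C4 bears one hydrogen and a hydroxyl group.

C5-O6 breaks and C4-O6 forms. C4-C3 drops to a single bond, and C5-C3 rises to a double bond. At the saddle point the reacting atoms C3, C4, O6 and C5 form a ring of four atoms.

The product `C=[C:5]=[CH:3][CH:4](O)[O:6]N` is an allene: C5 now bears two double bonds, one to the methylene carbon and one to C3, and no oxygen. C4 now bears the hydroxyl group, O6 with its amino group, one hydrogen and C3.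

Both barriers count from the minimum at the reactant end of the path, at B3LYP-D3(BJ)/def2-SVP, with geometries and harmonic frequencies of that level, as an ideal gas at 298.15 K and 1 atm; in this class one molecule passes through the saddle point. A free energy of activation holds more than the electronic barrier: the changes in zero-point energy and thermal enthalpy, and the entropy change times minus the temperature. This step's barrier is 63.7 kcal/mol in electronic energy and 61.4 kcal/mol in free energy: a correction of -2.3 kcal/mol. 284 steps counted for the class: a median correction of -2.2 kcal/mol, four in five between -3.3 kcal/mol and -0.7 kcal/mol; this step's correction lies inside that range. Taking 2.2 kcal/mol off the electronic barrier of each of these steps gave the one in free energy to within 1.5 kcal/mol in at least four cases in five: the margin to keep. The rule's answer for this step is 61.5 kcal/mol, the calculated barrier 61.4 kcal/mol; they part by 0.1 kcal/mol: inside the margin.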